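Notes to self. Reactant end of the path: two separate molecules, each bond as drawn on the left side of this scheme: `C[N+:7](=[CH2:9])[CH2-:8].C[C:3]#[C:1]c1ccccn1>>C[N:7]1[CH2:9][C:3](C)=[C:1](c2ccccn2)[CH2:8]1`. The step drawn here, read from left to right, is a 1,3-dipolar cycloaddition of an azomethine ylide to an alkyne.

Take the left partner, `C[N+:7](=[CH2:9])[CH2-:8]`. N7 bears a methyl group and two carbons. C9 is a methylene end, joined to N7 by a double bond, and N7 carries the formal positive charge. C8 is the other methylene end, joined to N7 by a single bond, and it carries the formal negative charge. So the two charges sit on neighbouring atoms and the molecule as a whole is neutral. Now the right partner, `C[C:3]#[C:1]c1ccccn1`. C3 and C1 are joined by a triple bond, C3 bears a methyl group, and C1 bears a pyridine ring through the ring carbon next to the ring nitrogen.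

Reading across to the right side of the scheme: two bonds form, C9-C3 and C8-C1. C9-N7 drops to a single bond. C3-C1 drops to a double bond. The product, `C[C:3]1=[C:1](c2ccccn2)[CH2:8][N:7](C)[CH2:9]1`, carries no formal charges, and it holds a five-membered ring closed through the nitrogen, with the methyl group still on that nitrogen. The methyl-bearing alkyne carbon C3 ends up next to C9, and the pyridine-bearing carbon C1 ends up next to C8.

Conventions for these notes: what follows is electronic energy at B3LYP-D3(BJ)/def2-SVP in the gas phase, with each barrier counted from the complex of the two partners, wherever nothing else is named. By bond order is meant the Wiberg bond order in the IAO basis, by charge the IAO charge.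

Where does the transition state lie? The transition state comes at 24% of the stretch of the path in which the bonds change. The atoms to look at next are C9, C3, C8 and C1. 24% of the way along the stretch of the path in which the bonds change, the electronic energy at B3LYP-D3(BJ)/def2-SVP in the gas phase lies 3.9 kcal/mol above the complex of the two partners; C9-C3 measures 2.38 Å (bond order 0.24), C8-C1 measures 2.64 Å (0.14).

How high is the barrier? The calculation gives a barrier of 3.9 kcal/mol at B3LYP-D3(BJ)/def2-SVP in the gas phase, in electronic energy, above the complex of the two partners, and beside it stands a barrier of 5.3 kcal/mol at ωB97M-V/def2-TZVP//B3LYP-D3(BJ)/def2-SVP in the gas phase, in electronic energy, above the complex of the two partners.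

Is this transition state early or late? Early or late is judged here by the bond orders: on average the two forming bonds have come 18% of their way at the transition state (early under 40%, late over 60%), which makes it early; the place on the way, in per cent of the stretch, is a second measure.

The path has a single stage.

Back to C9-C3 and C8-C1, the two bonds that form. 99% of the way along the stretch of the path in which the bonds change, the electronic energy at B3LYP-D3(BJ)/def2-SVP in the gas phase lies 55.3 kcal/mol below the complex of the two partners; C9-C3 measures 1.54 Å (bond order 0.98), C8-C1 measures 1.56 Å (0.94).

From the point at 99% of that stretch the energy has 22.0 kcal/mol yet to fall to the minimum at the product end of the path. The step has a -77.3 kcal/mol reaction energy at B3LYP-D3(BJ)/def2-SVP in the gas phase, in electronic energy, between the minima at the two ends of the path.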